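Bonds to break, reading `COC(=O)[C:8]1=[C:4](COC(C)=O)[CH2:1][S:3](=O)(=O)[CH2:9]1>>COC(=O)[C:8]([C:4](COC(C)=O)=[CH2:1])=[CH2:9].O=[S:3]=O`: C1-S3 and C9-S3, the two carbon-sulfur bonds of the ring, both in the same step, with no new bond between atoms that were unbonded. Note to self on the reactant: it is a five-membered ring of four carbons and one sulfur, with one carbon-carbon double bond in it. The sulfur, S3, carries two oxygens, each drawn with a double bond, and nothing else besides its two ring carbons. Those neighbours, C1 and C9, are plain methylene carbons, each with two hydrogens. The ring double bond runs between C4 and C8, and each of these carbons has one substituent. C8, next to C9, bears a methyl ester, attached through its carbonyl carbon. C4, next to C1, bears an acetoxymethyl group: a methylene carbon bound to the oxygen of an acetate. S3 leaves with its two oxygens as sulfur dioxide. The other product is an open chain with no ring left: C1-C4 rises to a double bond, C8-C9 rises to a double bond, and C4-C8 drops to a single bond. C1 and C9 are now terminal methylene ends.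

A card (the numbers of one class's reactions, counted together) of this reaction's class rests on 32 reactions that we have computed ourselves; each is, as drawn, a cheletropic loss of sulfur dioxide from a 3-sulfolene to a diene; these reactions all start from a 3,4-disubstituted 3-sulfolene with a methoxy, methoxycarbonyl, phenyl or trifluoromethyl group on a double-bond carbon of the ring; each holds 14 to 20 non-hydrogen atoms in all. The card's reactions differ from one another in the group on the other double-bond carbon. Measured from the minimum at the reactant end of the path, every barrier here is an electronic energy at ωB97M-V/def2-TZVP//B3LYP-D3(BJ)/def2-SVP in the gas phase. From 33.2 kcal/mol to 35.6 kcal/mol run the middle eight tenths of the card's barriers; the median of all is 33.7 kcal/mol. The card checks itself: one member is left out and estimated by the median of the rest, and so each in turn; the mean miss is 1.3 kcal/mol, and 81% of the members are met within two kcal/mol. The estimate for this reaction is 33.7 kcal/mol: the median of the members beside it. Calculated, this reaction's barrier is 33.4 kcal/mol. That lies inside the span of the card's middle eight tenths. The estimate stands 0.3 kcal/mol too high, which is smaller than the 1.3 kcal/mol that the card errs by on the mean. For the two breaking bonds the card keeps two counts: one of the shorter and one of the longer in each reaction; at the saddle point, the card has the shorter breaking bond (C1-S3 here) between 2.09 Å and 2.30 Å in eight of ten reactions and estimates 2.22 Å; calculated: 2.26 Å; the card has the longer breaking bond (C9-S3 here) between 2.35 Å and 2.45 Å in eight of ten reactions and estimates 2.40 Å; calculated: 2.43 Å.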